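Let us begin at the reactant end of the path, before any bond has started to change, and look at the reaction as drawn: `CCOC(=O)[C:7]#[N+:3][O-:8].COC[CH:9]=[CH2:5]>>CCOC(=O)[C:7]1=[N:3][O:8][CH2:5][C@H:9]1COC`.

As drawn, from left to right, this step is a 1,3-dipolar cycloaddition of a nitrile oxide to an alkene.

What do you have on the left? The nitrile oxide holds a chain of three reacting atoms. C7 is joined to N3 by a triple bond, and N3 is joined to O8 by a single bond. N3 carries a formal positive charge and O8 a formal negative charge. What sits on that chain? C7 bears an ethyl ester group, attached through its carbonyl carbon. N3 and O8 bear no other group.

Now the alkene. C9 and C5 share the double bond. C5 is a methylene end, with two hydrogens and nothing else. C9 carries one hydrogen and a methoxymethyl group, which places the ether oxygen one carbon away from C9.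

Which bonds must change? Two new bonds form. C7-C9 joins the ester-bearing carbon of the nitrile oxide to the alkene carbon with the methoxymethyl group. O8-C5 joins the oxygen to the methylene end. Does anything break? No: every pair of atoms bonded on the left is still bonded on the right. C7-N3 drops to a double bond, and C9-C5 drops to a single bond. Between N3 and O8 the structures show a single line on both sides of the arrow.

And what stands on the right? The product is a five-membered ring, and going round it you meet C7, N3, O8, C5 and C9. It is drawn with no formal charges. C7 still bears the ester group, and C9 still bears the methoxymethyl group, so these two groups sit on neighbouring ring atoms. C9 now has four different neighbours and is drawn as a stereocentre. C5 is a methylene group between O8 and C9.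

What lies between the two ends? At the saddle point the reacting atoms form a ring of five atoms.

A bond's progress is the share made of its change in Wiberg bond order from end to end of the path; the energies, electronic, in the gas phase, at B3LYP-D3(BJ)/def2-SVP, count from the complex of the two partners. 15.5 kcal/mol up to the saddle point, -35.4 kcal/mol from end to end of the path. At the saddle point C7-C9 measures 2.18 Å (bond order 0.30) and O8-C5 measures 2.37 Å (bond order 0.22). The 1,461 steps of its class, computed alike, have a median of 26% for how far the two forming bonds have come at the saddle point, and eight of ten lie between 21% and 31%; here it is 27% on the mean: this step lies inside that span. Halved at the median of their reaction energies, -34.6 kcal/mol, these steps show a median of 24% at the saddle points of the more downhill half and of 29% in the other half: in this class the bonds have come less far at the saddle points of the more downhill steps; this step is of the more downhill half. Its class beside two others computed alike, in the order of their median reaction energies; each gives that median and the median of how far the bonds have come at the saddle points: this step's own class, 1,461 steps: -34.6 kcal/mol, 26%; 209 steps of the kind a four-electron ring opening of a 2H-oxete: -27.6 kcal/mol, 48%; 71 steps of the kind a 1,3-dipolar cycloaddition of nitrous oxide to an alkene: +0.9 kcal/mol, 42%. Eight of ten or more of the steps of this step's class keep within 5 points of its median; allow for as much on a next step of the class; less far the more downhill that next step is. For steps of this kind the more reliable ωB97M-V/def2-TZVP puts the reaction energy about 10 kcal/mol lower than B3LYP-D3(BJ)/def2-SVP does, which would make it about -45 kcal/mol for this step. At ωB97M-V/def2-TZVP the median reaction energy for this step's class would be about -45 kcal/mol in place of -34.6 kcal/mol. At ωB97M-V/def2-TZVP the median reaction energy for the 1,3-dipolar cycloaddition of nitrous oxide to an alkene would be about -5 kcal/mol in place of +0.9 kcal/mol, so over half of the steps counted for it are downhill, not uphill.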